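`C/[N:1]=[C:5](\C)[O:8][c:7]1ccccc1-c1ccoc1`

C7-N1 has to form and C7-O8 has to break in the reaction as drawn: `C/[N:1]=[C:5](\C)[O:8][c:7]1ccccc1-c1ccoc1>>C[N:1]([C:5](C)=[O:8])[c:7]1ccccc1-c1ccoc1`. As drawn, from left to right, this step is a Chapman rearrangement.

On the left stands an aryl imidate, a molecule with two ring systems and a short open chain. Its open chain is built around C5, which carries a methyl group, a single bond to O8 and a double bond to N1. N1 carries a methyl group of its own and has no hydrogen. O8 links this chain to C7, a carbon of a benzene ring. The ring carbon next to C7 carries a furan ring, joined through a furan carbon that is one atom removed from the furan oxygen.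

On the right stands an amide, an acetamide whose nitrogen bears a methyl group and the aryl group. C7-N1 is the new bond, and it ties the benzene ring straight to the nitrogen. N1 now has three carbon neighbours: C5, C7 and its methyl carbon. C7-O8 is gone, and C5 is the one neighbour left to O8. O8-C5 rises to a double bond, the carbonyl of the amide. C5-N1 drops to a single bond.

Electronic energies in the gas phase are used throughout; the geometries come from B3LYP-D3(BJ)/def2-SVP and stay the same at both levels; a reaction energy is the difference between the reactant and the product, each at its lowest located minimum. For this step the calculation gives a reaction energy of -21.8 kcal/mol at B3LYP-D3(BJ)/def2-SVP and of -20.4 kcal/mol at B3LYP-D3(BJ)/def2-TZVP: a shift of +1.4 kcal/mol. In this class, with 151 steps counted, shifts run from +0.2 kcal/mol to +1.6 kcal/mol in eight cases of ten, with a median of +1.0 kcal/mol; this step is among those counted and lies inside that span. On a further step of the class, the class's rule gives that step's reaction energy at B3LYP-D3(BJ)/def2-TZVP as the one at B3LYP-D3(BJ)/def2-SVP plus 1.0 kcal/mol, usually to within 0.8 kcal/mol (how far that span reaches from its median); the margin tells how well the one level can stand in for the other in this class, not how accurate either is. Worked on this step, -21.8 kcal/mol plus 1.0 kcal/mol makes -20.8 kcal/mol; the value computed at B3LYP-D3(BJ)/def2-TZVP is -20.4 kcal/mol, a gap of 0.4 kcal/mol, inside the margin.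

How often such an estimate holds was counted on some computed cases of the class; for further cases it may hold less often.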